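Let me read the structures. I start with the two molecules, `C=CC[N:6]=[N+:7]=[N-:8]` and `C/[CH:3]=[CH:9]/OC(F)(F)F`. In the azide, N6 carries the allyl group, N7 stands in the middle of the chain of three nitrogens, and N8 is the terminal nitrogen. In the alkene, C3 carries a methyl group and C9 carries the oxygen of the trifluoromethoxy group. Each of these two carbons also has one hydrogen. The allyl group has its own carbon-carbon double bond, and that one stays as drawn on both sides. The step as drawn is `C=CC[N:6]=[N+:7]=[N-:8].C/[CH:3]=[CH:9]/OC(F)(F)F>>C=CC[N:6]1[N:7]=[N:8][C@H:3](C)[C@H:9]1OC(F)(F)F`. The step drawn here, read from left to right, is a 1,3-dipolar cycloaddition of an azide to an alkene.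

I pair up the atoms now. N6 binds C9, the carbon with the oxygen on it. N8 binds C3, the carbon with the methyl group on it. That makes two new bonds, N6-C9 and N8-C3. In the drawing, N6-N7 drops to a single bond, and C9-C3 drops to a single bond. The drawn product holds a ring of five atoms: N6, N7, N8, C3 and C9. The allyl group stays on N6. The methyl group stays on C3, the trifluoromethoxy group stays on C9, and both carbons are drawn as stereocentres. That is all the drawing gives me.

I fix my terms next. Unless something else is named, an energy here is an electronic energy at B3LYP-D3(BJ)/def2-SVP in the gas phase and a barrier is counted from the complex of the two partners. Also, by bond order is meant the Wiberg bond order in the IAO basis, by charge the IAO charge. Along the path the bonds change in one stage.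

Where does the transition state lie? 41% of the stretch of the path in which the bonds change lies before the transition state. How far have the two forming bonds come there? Early or late is judged here by the bond orders: on average the two forming bonds have come 34% of their way at the transition state (early under 40%, late over 60%), which makes it early; the place on the way, in per cent of the stretch, is a second measure.

I look at N6-C9 and N8-C3 at that saddle point. In the calculation, once 41% of the stretch of the path in which the bonds change lies behind, the electronic energy at B3LYP-D3(BJ)/def2-SVP in the gas phase has come to 20.0 kcal/mol above the complex of the two partners; N6-C9 measures 2.14 Å (bond order 0.32), N8-C3 measures 2.13 Å (0.37).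

How high is the barrier? The calculation gives a barrier that comes to 20.0 kcal/mol in electronic energy above the complex of the two partners at B3LYP-D3(BJ)/def2-SVP in the gas phase. Beside it stands a barrier that comes to 24.5 kcal/mol in electronic energy above the complex of the two partners at ωB97M-V/def2-TZVP//B3LYP-D3(BJ)/def2-SVP in the gas phase.

I carry on along the path and keep my eye on N6-C9 and N8-C3. Next, on the computed path, once 74% of the stretch of the path in which the bonds change lies behind, the electronic energy at B3LYP-D3(BJ)/def2-SVP in the gas phase has come to 4.0 kcal/mol above the complex of the two partners; N6-C9 measures 1.80 Å (bond order 0.72), N8-C3 measures 1.77 Å (0.79). The path goes on beyond the point at 74% of that stretch: the energy there is still 29.7 kcal/mol above the minimum at the product end of the path. The computed step has a reaction energy that comes to -25.7 kcal/mol in electronic energy between the minima at the two ends of the path at B3LYP-D3(BJ)/def2-SVP in the gas phase.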